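Begin with what the forecaster could see: the two structures, the bonds that change, the level, the medium and the question asked. What could it not see? Any number from the calculation. You start from the same place. Here is the reaction as drawn: `C[CH:5]=[N+:8]=[N-:2].C[C:9]#[C:1]c1ccccn1>>C[C@@H:5]1[N:8]=[N:2][C:1](c2ccccn2)=[C:9]1C`. As drawn, from left to right, this step is a 1,3-dipolar cycloaddition of a diazo compound to an alkyne. Partner A is `C[CH:5]=[N+:8]=[N-:2]`, which bears N2, C5 and N8, and partner B is `C[C:9]#[C:1]c1ccccn1`, which bears C1 and C9.

Read the drawing with me. In partner A, C5 carries a methyl group and is bonded to N8, and N8 is bonded to the terminal N2. In partner B, C9 carries a methyl group, C1 carries a pyridine ring, and a triple bond joins the two. Two bonds form, C5-C9 and N2-C1, and a five-membered ring closes. C9-C1 drops to a double bond, and C5-N8 drops to a single bond.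

What would someone with only this drawing expect? The forecaster reasoned that C5 would be the nucleophilic end of the dipole and C9 the electrophilic alkyne carbon. The forecaster concluded that C5-C9 should form ahead of N2-C1, and it expected C5-C9 to be the shorter contact at the transition state. The forecaster pictured a saddle point reached well before the bonds were formed, and it judged the transition state to be early. The forecaster argued that a triple bond with a substituent on each end should be sluggish. It expected a further cost from the substituted dipole carbon, so the barrier should sit above that of the simplest cases.

Now open the calculation, and start with the contact between the two carbons. The optimised structure has a C5-C9 distance of 2.20 Å at the transition state. The forecast of 2.25 Å for C5-C9 is 0.05 Å longer than the calculated value and counts as a hit. On the nitrogen side, you find an N2-C1 distance of 2.45 Å. The forecast of 2.55 Å for N2-C1 is 0.10 Å longer than the calculated value and counts as a hit. For scale, the path ends with a C5-C9 distance of 1.50 Å at the product end of the path and an N2-C1 distance of 1.43 Å.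

To go beyond distances you need a convention for the electrons: charges are IAO charges and bond orders are Wiberg bond orders in the IAO basis, at B3LYP-D3(BJ)/def2-SVP. How far have the bonds come? The saddle point has a bond order of 0.32 for C5-C9 at the transition state and a bond order of 0.19 for N2-C1. The bonds already in place carry a bond order of 1.28 for C5-N8, a bond order of 2.45 for C9-C1 and a bond order of 2.32 for N8-N2. C5-C9 has made 32% of its change in bond order, and N2-C1 has made 18% of its change in bond order. The two forming bonds have made 25% of their change in bond order on average. The blind forecast that the transition state would be early holds: the saddle point is early. Along the path the bonds change in one stage, and along the path N2-C1 lags behind C5-C9.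

Which way does charge move? Partner A has given up 0.15 e of charge at the transition state, and partner B has taken up 0.15 e of charge at the transition state. Among the frontier orbitals, the gap from the HOMO of partner B to the LUMO of partner A at B3LYP-D3(BJ)/def2-SVP, 5.3 eV, is larger than the gap from the HOMO of partner A to the LUMO of partner B at B3LYP-D3(BJ)/def2-SVP, 4.5 eV.

That leaves the energy, and it needs a convention of its own. Unless something else is named, barriers are counted from the separated molecules and given in electronic energy, in the gas phase, at ωB97M-V/def2-TZVP//B3LYP-D3(BJ)/def2-SVP. The step as a whole carries a -61.4 kcal/mol reaction energy in electronic energy between the separate, relaxed molecules of the two sides at ωB97M-V/def2-TZVP//B3LYP-D3(BJ)/def2-SVP in the gas phase. Does a surrounding medium matter for the climb? Going from the gas phase to the SMD (solvation model based on density) continuum model of acetonitrile at B3LYP-D3(BJ)/def2-SVP, in electronic energy, moves the barrier, counted from the separated molecules, by 0.0 kcal/mol: the two values count as about the same. Going from the gas phase to the SMD (solvation model based on density) continuum model of toluene at B3LYP-D3(BJ)/def2-SVP, in electronic energy, moves the barrier, counted from the separated molecules, by 0.7 kcal/mol: the two values count as about the same. Finally, how high is the climb as you change the method? With the saddle point and the minima on both sides kept as optimised at B3LYP-D3(BJ)/def2-SVP, the barrier in electronic energy above the separated molecules in the gas phase comes to 12.3 kcal/mol at B3LYP-D3(BJ)/def2-SVP, 14.6 kcal/mol at M06-2X/6-31G(d), 17.2 kcal/mol at M06-2X/def2-TZVP, 17.4 kcal/mol at ωB97X-D/def2-TZVP and 15.5 kcal/mol at ωB97M-V/def2-TZVP. The blind forecast of 21.0 kcal/mol for the barrier in electronic energy above the separated molecules at ωB97M-V/def2-TZVP//B3LYP-D3(BJ)/def2-SVP in the gas phase lies 5.5 kcal/mol over the calculated value.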